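The forecaster saw the structures of the step, the bonds that change, the level and the medium, and it saw no number of the calculation. The step as drawn is `C[C@H:9]1[CH:5]=[C:8](c2cc(F)cc(F)c2)[CH2:7][C:3](=O)[O:2]1>>C/[CH:9]=[CH:5]\[C:8](c1cc(F)cc(F)c1)=[CH2:7].O=[C:3]=[O:2]`. As drawn, from left to right, this step is a retro-hetero-Diels-Alder loss of carbon dioxide from a 3,6-dihydro-2-pyranone to a diene.

The reactant holds a six-membered ring with one oxygen atom in it. Going round from the ring oxygen O2, the next atom is C3, which carries the carbonyl oxygen, then comes the methylene carbon C7, then C8, C5 and C9. C8 bears the difluorophenyl group and is double-bonded to C5. C9 bears the methyl group and is bonded to O2. Two bonds must break: C7-C3 and C9-O2. C7-C8 rises to a double bond, and C5-C9 rises to a double bond as well. C8-C5 drops to a single bond. O2-C3 rises to a double bond, so carbon dioxide leaves and the open diene remains.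

From these structures the forecaster pictured a cyclic transition state in which both bonds would loosen. The forecaster reasoned that the aryl group on C8 would conjugate with the growing diene. It expected this conjugation to stabilise the transition state and to trim the barrier a little below that of unsubstituted analogues. The forecaster argued that the methyl group on C9 would stabilise the partial positive character developing there. It thought the carbon-oxygen bond, as the more polar of the two, would tend to run ahead, and it expected that bond to be somewhat more stretched than the carbon-carbon bond. The forecaster reasoned that the formation of carbon dioxide and the release of the ring would leave the electronic energy change modest. It concluded that the transition state should lie roughly midway between the two ends, neither reactant-like nor product-like.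

The calculation locates a saddle point with a single imaginary frequency of 504i cm-1. The path has a single stage. The carbon-carbon bond on its way out runs from a C7-C3 distance of 1.52 Å at the reactant end of the path to a C7-C3 distance of 1.76 Å at the transition state. The forecast of 2.15 Å for C7-C3 was 0.39 Å too long. The carbon-oxygen bond goes from a C9-O2 distance of 1.44 Å at the reactant end of the path to a C9-O2 distance of 2.26 Å at the transition state. The forecast of 2.20 Å for C9-O2 was 0.06 Å too short, which counts as a hit.

How far has each bond come at the saddle point? Charges are IAO charges and bond orders are Wiberg bond orders in the IAO basis, at B3LYP-D3(BJ)/def2-SVP. The two bonds on their way out show a bond order of 0.62 for C7-C3 at the transition state and a bond order of 0.22 for C9-O2. Along the carbon chain of the coming diene stand a bond order of 1.25 for C7-C8, a bond order of 1.38 for C8-C5 and a bond order of 1.47 for C5-C9. The departing carbon dioxide unit has a bond order of 1.52 for O2-C3. C7-C3 stands at 35% of its change in bond order, and C9-O2 stands at 75% of its change in bond order. The two breaking bonds have made 55% of their change in bond order on average. The blind forecast that the transition state would be central holds: this is a central transition state. C9-O2 is further along than C7-C3 at the transition state, and along the path C9-O2 changes before C7-C3.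

What remains is the height of the climb. Barriers are counted from the minimum at the reactant end of the path; unless something else is named they are given in electronic energy, in the gas phase, at ωB97X-D/def2-SVP//B3LYP-D3(BJ)/def2-SVP. The step comes with a reaction energy in electronic energy between the minima at the two ends of the path at ωB97X-D/def2-SVP//B3LYP-D3(BJ)/def2-SVP in the gas phase that comes to 5.0 kcal/mol. The climb itself comes out as a barrier in electronic energy above the minimum at the reactant end of the path at ωB97X-D/def2-SVP//B3LYP-D3(BJ)/def2-SVP in the gas phase that comes to 51.1 kcal/mol. The blind forecast of 33.0 kcal/mol for the barrier in electronic energy above the minimum at the reactant end of the path at ωB97X-D/def2-SVP//B3LYP-D3(BJ)/def2-SVP in the gas phase was 18.1 kcal/mol too low.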